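`FC(F)(F)[C:7]([CH:9]=[C:8]=[O:3])=[O:10].[CH2:2]=[O:5]>>FC(F)(F)[C:7]1=[CH:9][C:8](=[O:3])[O:5][CH2:2][O:10]1`

`Cc1ccc([C:7](=[O:10])[CH:9]=[C:8]=[O:3])cc1.[CH2:2]=[O:5]>>Cc1ccc([C:7]2=[CH:9][C:8](=[O:3])[O:5][CH2:2][O:10]2)cc1`

The two reactions shown share their class: either one, taken from left to right as drawn, is a [4+2] cycloaddition of an alpha-oxoketene with a carbonyl compound to a 1,3-dioxin-4-one.

Same in both the trifluoromethyl member and the 4-methylphenyl member: the atoms that react. The left-hand side holds two molecules: formaldehyde, with C2 doubly bonded to O5, and an alpha-oxoketene, in which C7 carries the ketone oxygen O10 and is joined to C9, while C9 is doubly bonded to the ketene carbon C8, which holds O3. The right-hand side holds one molecule, a six-membered ring of C7, C9, C8, O5, C2 and O10, with O3 as a carbonyl oxygen outside the ring on C8. Two bonds are new: O10-C2 and C8-O5. Nothing is cut outright, but O10-C7, C2-O5 and C9-C8 each drop to a single bond, and C7-C9 rises to a double bond. The one change from member to member is the group on C7. On both sides it stands directly on C7, an atom whose bonds change, and on the right-hand side it lies outside the ring. In the trifluoromethyl member, C7 is bonded to a carbon bearing three fluorines; in the 4-methylphenyl member, C7 is bonded to a benzene ring carbon, with the methyl on the ring position across from it.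

Reactants and products keep the structures optimised at B3LYP-D3(BJ)/def2-SVP, at whichever level their energy is computed; either member's reaction energy is a difference between the separate, relaxed molecules of the two sides: right-hand side less left-hand side; the reaction energies compared are electronic ones, for the gas phase; two reaction energies within 1.0 kcal/mol of each other are too close to call; otherwise the more negative one is named as the lower.

For the reaction energy at B3LYP/def2-SVP the calculation returns -31.4 kcal/mol for the trifluoromethyl member and -32.9 kcal/mol for the 4-methylphenyl member: a difference of 1.5 kcal/mol, and the 4-methylphenyl member lies lower.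

At B3LYP-D3(BJ)/def2-SVP, -35.2 kcal/mol is computed as the reaction energy of the trifluoromethyl member, -36.9 kcal/mol as that of the 4-methylphenyl member; the difference comes to 1.7 kcal/mol, and the lower value belongs to the 4-methylphenyl member.

The difference, the 4-methylphenyl member's reaction energy less the trifluoromethyl member's, is itself a reaction energy: that of a formal exchange, the 4-methylphenyl member's reaction run forwards and the trifluoromethyl member's run backwards.

The trifluoromethyl member's reaction energy shifts by -3.8 kcal/mol between B3LYP/def2-SVP and B3LYP-D3(BJ)/def2-SVP; the 4-methylphenyl member's shifts by -4.0 kcal/mol; that takes the difference from -1.5 kcal/mol to -1.7 kcal/mol: a change of 0.2 kcal/mol.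

Within the class (824 counted pairs from 468 reactions), 0.5 kcal/mol is the median size of a difference's change, 5.6 kcal/mol that of a reaction energy's shift; in eight pairs out of ten the change is 1.1 kcal/mol or less; ranking is possible at B3LYP/def2-SVP for 568 pairs: at B3LYP-D3(BJ)/def2-SVP the ranking comes out the same in 499, opposite in 1, too close to call in 68; this pair is part of that count.

Looking ahead to the next pair of this class, take the difference as it stands at B3LYP/def2-SVP and use that value at B3LYP-D3(BJ)/def2-SVP: eight pairs out of ten stay within 1.1 kcal/mol; in 499 of the 568 ranked pairs the lower member stays the same; one reaction energy alone shifts by 5.6 kcal/mol in the median, at least double the 0.5 kcal/mol of a difference; the 1.1 kcal/mol reflects how the differences scatter, not how accurate either level is.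

Held against that rule, this pair's difference changes by 0.2 kcal/mol, within the rule's 1.1 kcal/mol; at B3LYP/def2-SVP as at B3LYP-D3(BJ)/def2-SVP, the lower reaction energy belongs to the 4-methylphenyl member.

How often such an estimate holds was counted on some computed cases of the class; for further cases it may hold less often.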